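Let us start with what sits on the reacting atoms. The reactant is `CC(=O)/C(C)=C(\C)O`, or with labels `C[C:7](=[O:1])/[C:6](C)=[C:5](\C)O`. C7 is a carbonyl carbon that bears a methyl group and the oxygen O1. Next to it stands C6, which carries a methyl group and is doubly bonded to C5. C5 carries a methyl group and a hydroxyl group. The product is `C[C:7]12[O:1][C:6]1(C)[C:5]2(C)O`. Two bonds form: C5-C7 closes a ring of three carbons, and C6-O1 closes a ring of two carbons and the oxygen. The two small rings share the edge from C6 to C7. Meanwhile C5-C6 drops to a single bond, and C7-O1 drops to a single bond as well. The reacting atoms C5, C6, C7 and O1 make up a ring of four atoms at the transition state.

What would one expect from these drawings alone? The forecaster reasoned that two fused small rings make the product very costly, so that the transition state should sit late on the path. It reasoned that a closure of all four centres at once is electronically disfavoured, so that the two new bonds should change at quite different points. The forecaster pictured O1 carrying negative charge while C5 and C7 act as the ends of a three-carbon unit. It expected the carbon-carbon closure to come first, helped by the hydroxyl and methyl groups, and it expected the oxygen to reach C6 only afterwards. One saddle point with two recognisable stages was the course it expected. For the barrier, the forecaster thought that the cost of the rings and the loss of conjugation would have to be paid, and that the methyl groups would ease this somewhat.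

Now we walk along the computed path. Two conventions come before any number: what follows is electronic energy at B3LYP-D3(BJ)/def2-SVP in the gas phase wherever nothing else is named, with each barrier counted from the minimum at the reactant end of the path, and bond orders are Wiberg bond orders in the IAO basis.

We go straight to the top of the profile and look at the two closing contacts across the four-atom ring: 51% into the stretch of the path in which the bonds change, the electronic energy at B3LYP-D3(BJ)/def2-SVP in the gas phase stands at 99.3 kcal/mol above the minimum at the reactant end of the path; C5-C7 is 1.76 Å long (bond order 0.60), C6-O1 is 2.03 Å long (0.49). As for the location of the saddle point, the transition state lies at 51% of the stretch of the path in which the bonds change. The blind forecast that the transition state would be late does not hold: judged by how far the bond changes have come, the transition state is central.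

How high is the top? The path itself shows a barrier in electronic energy above the minimum at the reactant end of the path at B3LYP-D3(BJ)/def2-SVP in the gas phase that comes to 99.3 kcal/mol. A single-point energy on the same geometries yields a barrier in electronic energy above the minimum at the reactant end of the path at ωB97M-V/def2-TZVP//B3LYP-D3(BJ)/def2-SVP in the gas phase that comes to 98.1 kcal/mol. On the height, the blind forecast of 68.0 kcal/mol for the barrier in electronic energy above the minimum at the reactant end of the path at B3LYP-D3(BJ)/def2-SVP in the gas phase lies 31.3 kcal/mol under the calculated value.

Next we ask where each new bond passes its midpoint. In the calculation, C5-C7 is half changed at 44% of the stretch of the path in which the bonds change, and C6-O1 is half changed at 51% of that stretch. Concerning the sequence, the blind forecast that C5-C7 would change before C6-O1 along the path has the numbers leaning in its favour: they put C5-C7 ahead, though not by enough on every measure for a firm call. Regarding the course of the path as a whole, the forecast that the path would run in two stages does not hold: the path has a single stage.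

Finally we move to the product end and look once again at the two ring-closing bonds and at the energy that remains there: 95% into the stretch of the path in which the bonds change, the electronic energy at B3LYP-D3(BJ)/def2-SVP in the gas phase stands at 76.1 kcal/mol above the minimum at the reactant end of the path; C5-C7 is 1.54 Å long (bond order 0.89), C6-O1 is 1.69 Å long (0.81).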